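On seeing `c1csc(/[CH:2]=[CH:4]/[CH:3]=[CH2:8])c1.FC(F)[CH:1]=[O:9]>>FC(F)[C@H:1]1[CH2:8][CH:3]=[CH:4][C@H:2](c2cccs2)[O:9]1`, the forecaster reasoned that the four-carbon chain and the carbonyl group would pair up as the two halves of one ring.

As drawn, from left to right, this step is a hetero-Diels-Alder reaction of a diene with a heterodienophile.

Partner A is `[CH2:8]=[CH:3]/[CH:4]=[CH:2]/c1cccs1`, which bears C2, C3, C4 and C8, and partner B is `[O:9]=[CH:1]C(F)F`, which bears C1 and O9.

What can be read off the drawing? Two new bonds form, C8-C1 and C2-O9, and a six-membered ring closes. Of the old bonds, C8-C3 drops to a single bond, C4-C2 drops to a single bond and C1-O9 drops to a single bond, while C3-C4 rises to a double bond. The thienyl group stands on C2, the difluoromethyl group stands on C1, and C8 is the methylene end of the chain.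

Which of the two new bonds should lead? The forecaster reasoned that the difluoromethyl group would lower the empty orbital of the carbonyl and concentrate it on C1. It reasoned that the thienyl group would raise the filled orbital of the diene and enlarge it at C8. The forecaster concluded that C8 and C1 would be the main pair and that the oxygen would close onto C2 only late in the approach. The forecaster expected a short carbon-carbon distance at the transition state, and it expected a long carbon-oxygen distance there.

How high should the climb be? The forecaster reasoned that the strong polarization would lower the electronic cost. It argued that joining two molecules should still carry an entropic penalty, and it combined the two into one guess for the free-energy barrier.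

And where on the path should the saddle point lie? The forecaster judged that one bond well formed and the other barely begun would make the transition state central, midway between reactants and product.

Now the calculation, and first the climb from the two separate molecules. Here the level is ωB97M-V/def2-TZVP//B3LYP-D3(BJ)/def2-SVP in the gas phase, energies are told in free energy (low modes after Grimme, 1 atm) and a barrier is measured from the separated molecules, save where something else is named. The electronic side comes first, with a barrier of 10.8 kcal/mol at B3LYP-D3(BJ)/def2-SVP in the gas phase, in electronic energy, above the separated molecules. How does that figure divide between the partners? The 21.5 kcal/mol of electronic energy to distort partner A, the 17.4 kcal/mol of electronic energy to distort partner B and the electronic interaction energy of -28.1 kcal/mol between them add up to the barrier of 10.8 kcal/mol in electronic energy above the separated molecules at B3LYP-D3(BJ)/def2-SVP in the gas phase. The calculation arrives at a barrier of 33.0 kcal/mol at ωB97M-V/def2-TZVP//B3LYP-D3(BJ)/def2-SVP in the gas phase, in free energy (low modes after Grimme, 1 atm), above the separated molecules. The blind forecast of 27.0 kcal/mol for the barrier in free energy (low modes after Grimme, 1 atm) above the separated molecules at ωB97M-V/def2-TZVP//B3LYP-D3(BJ)/def2-SVP in the gas phase turned out 6.0 kcal/mol too low.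

What is the balance of the whole step? Here the computed value is a reaction energy of -10.5 kcal/mol at ωB97M-V/def2-TZVP//B3LYP-D3(BJ)/def2-SVP in the gas phase, in free energy (low modes after Grimme, 1 atm), between the separate, relaxed molecules of the two sides.

What do the new bonds look like at the saddle point? The optimised structure carries a single imaginary frequency of 486i cm-1. In that motion, of the stretching of the two forming bonds in the imaginary mode, C8-C1 makes up 87%. The carbon-carbon bond comes with a C8-C1 distance of 1.53 Å at the product end of the path and a C8-C1 distance of 1.94 Å at the transition state. The forecast of 2.05 Å for C8-C1 turned out 0.11 Å too long, which counts as a hit. For the carbon-oxygen bond the structures give a C2-O9 distance of 1.43 Å at the product end of the path and a C2-O9 distance of 2.25 Å at the transition state. The forecast of 2.55 Å for C2-O9 turned out 0.30 Å too long.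

Charges are IAO charges and bond orders are Wiberg bond orders in the IAO basis, at B3LYP-D3(BJ)/def2-SVP. How much charge has crossed between the partners? Partner A has given up 0.31 e of charge at the transition state, and partner B has taken up 0.31 e of charge at the transition state.

How far along the path does the saddle point stand? The computed structure has a C8-C1 bond order of 0.52 at the transition state and a C2-O9 bond order of 0.22. C8-C1 has covered 51% of the way to its product bond order, and C2-O9 has covered 23% of the way to its product bond order. On average the two forming bonds stand at 37% of their change in bond order. The blind forecast that the transition state would be central does not hold: the saddle point is early.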